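Start with what sits where. In the reactant `C[N:8](C)[C@H:2](N)[CH2:3][O:9]N`, C2 carries three things besides its hydrogen: the dimethylamino nitrogen N8, a free amino group, and the neighbouring carbon C3. C3 is a plain methylene, and its only heteroatom is O9, the oxygen of the aminooxy group. In the product `C[N:8](C)[CH2:3][C@H:2](N)[O:9]N` the two groups have traded carbons. The carbon-carbon link between C2 and C3 stays as it is. Four bonds take part: C3-N8 forms, C2-O9 forms, C3-O9 breaks and C2-N8 breaks. The reacting atoms C2, C3, N8 and O9 make up a ring of four atoms at the transition state.

What would one make of this from the drawing alone? The forecaster reasoned that two groups crossing over the same carbon-carbon bond at once would have no comfortable way through, so the barrier should be very high. The forecaster argued that the free amino group on C2 would help the dimethylamino group to leave, and that this loosening should come at the outset. It reasoned that C2 would then want a new partner, and that O9 would swing across and attach to C2 while still tied to C3. The forecaster thought that C3 could not carry positive charge by itself, so the oxygen should let go of C3 only once it was attached at C2, with N8 expected to arrive at C3 at that moment. The forecaster concluded that the path would run in two stages through its single transition state. The forecaster judged reactant and product to be alike in stability, so the transition state was expected to be central.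

Now to the path itself, from the reactant end. Two conventions are needed: the level is B3LYP-D3(BJ)/def2-SVP in the gas phase and the energies are given in electronic energy, unless something else is named; a barrier is counted from the minimum at the reactant end of the path. Also, by bond order is meant the Wiberg bond order in the IAO basis.

The place to begin is the start of the stretch, with an eye on the two old bonds and on the distances across which N8 and O9 have to travel. 1% into the stretch of the path in which the bonds change, the electronic energy at B3LYP-D3(BJ)/def2-SVP in the gas phase stands at 19.8 kcal/mol above the minimum at the reactant end of the path; C3-N8 is 2.18 Å long (bond order 0.06), C2-O9 is 2.51 Å long (0.02), C3-O9 is 1.51 Å long (0.88), C2-N8 is 1.54 Å long (0.89).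

The thing to watch next is the oxygen: its old bond to C3 on one side, its new contact to C2 on the other. Alongside it, the nitrogen and its two carbons deserve the same look. Where is the top of the climb? The transition state comes at 39% of the stretch of the path in which the bonds change. At that spot the four contacts can be set side by side: 39% into the stretch of the path in which the bonds change, the electronic energy at B3LYP-D3(BJ)/def2-SVP in the gas phase stands at 72.2 kcal/mol above the minimum at the reactant end of the path; C3-N8 is 1.70 Å long (bond order 0.62), C2-O9 is 2.43 Å long (0.09), C3-O9 is 2.07 Å long (0.26), C2-N8 is 1.83 Å long (0.50). The forecast that N8 would arrive at C3 only once O9 was attached at C2 does not hold.

How does the oxygen handle its two carbons over the whole path? C3-O9 reaches half of its change at 27% of the stretch of the path in which the bonds change, and C2-O9 reaches half of its change at 70% of that stretch. On the sequence at oxygen, the blind forecast that C2-O9 would change before C3-O9 along the path does not hold: along the path C2-O9 lags behind C3-O9. The nitrogen has its own entry in the calculation: along the path C3-N8 and C2-N8 change together. As for the new bond at C2, along the path C2-O9 lags behind C2-N8.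

Does the path divide into separate parts? The blind forecast that the path would run in two stages does not hold: along the path the bonds change in one stage. Regarding the place of the saddle point, the forecast that the transition state would be central holds: judged by how far the bond changes have come, the transition state is central.

That leaves the height. The path's own summit corresponds to a barrier of 72.2 kcal/mol in electronic energy above the minimum at the reactant end of the path at B3LYP-D3(BJ)/def2-SVP in the gas phase. A single-point energy on the same geometries yields a barrier of 75.8 kcal/mol in electronic energy above the minimum at the reactant end of the path at ωB97M-V/def2-TZVP//B3LYP-D3(BJ)/def2-SVP in the gas phase. For the barrier height, the blind forecast of 48.0 kcal/mol for the barrier in electronic energy above the minimum at the reactant end of the path at B3LYP-D3(BJ)/def2-SVP in the gas phase lies 24.2 kcal/mol under the calculated value.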